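As drawn, `O=C(/[CH:7]=[CH:1]/c1nc2cc(C(F)(F)F)ccc2cc1)c1ncccc1.[cH:2]1[cH:4][cH:6][cH:3]o1>>[C@H:2]12[CH:4]=[CH:6][C@@H:3]([C@@H:1]([C@H:7]2C(c2ncccc2)=O)c2nc3cc(C(F)(F)F)ccc3cc2)O1`, the alkene carbon C7 of the substrate carries a ketone with a pyridine ring on its far side. The other alkene carbon, C1, carries a quinoline ring, and that ring bears a trifluoromethyl group. In the furan, C3 and C2 each sit next to the ring oxygen, with C3 joined to C6 and C2 joined to C4. Two bonds form, C1-C3 and C7-C2. In the product the furan oxygen bridges C3 and C2. There C7-C1 turns into a single bond, C6-C4 turns into a double bond, and C3-C6 and C4-C2 are single bonds. This is a Diels-Alder reaction.

The forecaster saw the drawings, the changing bonds, the method and the questions, and no number. The forecaster reasoned that the ketone and its pyridine ring would be the stronger pull on the alkene and would make C1 the main electrophilic site. The forecaster thought the quinoline ring would pull the other way on C7 and would only partly offset the ketone. It reasoned that C3 would attack C1 and that C1-C3 would be much shorter than C7-C2 at the transition state. The forecaster reasoned that furan would be a reluctant partner because the step would give up the special stability of its ring. The forecaster judged that this cost would be balanced against the strong activation of the alkene at both ends. Both energies and geometries rest on a neural network potential named OrbMol v2. The potential aims to copy ωB97M-V with def2-TZVPD. A small network taught on like steps at the potential's target DFT level corrected both geometries and energies.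

How long are the two new bonds at the transition state? The optimised structure shows C1-C3 measuring 2.07 Å and C7-C2 at 2.12 Å at the transition state. The forecast of 2.05 Å for C1-C3 ended up 0.02 Å too short. The guess of 2.45 Å for C7-C2 lay 0.33 Å too long. The product has C1-C3 at 1.57 Å at the product end and C7-C2 at 1.57 Å at the path's end.

Next, how much bonding is there at the saddle point? GFN2-xTB gave charges and Wiberg bond orders. The two new bonds show a C1-C3 bond order of 0.39 at the saddle and a C7-C2 bond order of 0.34. The alkene shows a C7-C1 bond order of 1.37. Around the furan ring the calculation finds a C3-C6 bond order of 1.28, a C6-C4 bond order of 1.57 and a C4-C2 bond order of 1.29. Which partner gives up electrons? The furan has given up electron density at the transition state, and the substrate has taken up electron density at the transition state.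

Now the energy, which is what a chemist planning this reaction wants to know. Numbers mean gas-phase electronic energy, measured from the complex of the two partners. The step has a 22.3 kcal/mol barrier. The blind forecast of 23.0 kcal/mol for the barrier turned out 0.7 kcal/mol too high. And where does the step finish? The computation finds an energy of reaction of -5.8 kcal/mol, from the first minimum to the last. The barrier starts from one arrangement and conformer of the partners, and a lower one may exist. The carbonyl group on the alkene lies under the diene (endo), and the other approach is not told here.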